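Start with the groups on the reacting atoms in `CO[C:9]1=[CH:4][CH:8]=[CH:3]CC1.C[C:7]#[C:5]C#N>>CO[C@:9]12CC[C@H:3]([CH:8]=[CH:4]1)[C:7](C)=[C:5]2C#N`. A methoxy group sits on C9, at one end of the four-carbon chain C9, C4, C8, C3 in the six-membered ring. On the other molecule, a cyano group sits on C5 and a methyl group on C7. The step drawn here, read from left to right, is a Diels-Alder reaction with an alkyne as the dienophile. Which bonds change? C9-C5 and C3-C7 form. C9-C4 and C8-C3 each drop to a single bond, and C4-C8 rises to a double bond. The triple bond C5-C7 becomes a double bond in the product.

What would you expect from these groups alone? The forecaster reasoned that the methoxy group should enrich the diene, with the largest effect at the far end, C3. It reasoned that the cyano group should make the alkyne electron-poor, with C7 the more electrophilic carbon. C3-C7 should then pair the most nucleophilic diene carbon with the most electrophilic alkyne carbon. Donor and acceptor acting in concert should bring the barrier well below that of an unactivated pair. The forecaster thought the ring should help by keeping the diene in its reactive shape, and that the methyl group on C7 should add some cost. For the whole step, the forecaster reasoned that two pi bonds would give way to two sigma bonds. It expected the lost conjugation to cost little and the product to lie clearly below the separated molecules.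

How high is the climb, then? One convention covers what comes next: unless the sentence names something else, read every energy as electronic energy at ωB97M-V/def2-TZVP on geometries from B3LYP-D3(BJ)/def2-SVP in the gas phase and every barrier as measured from the separated molecules. The calculation arrives at a barrier of 19.9 kcal/mol in electronic energy above the separated molecules at ωB97M-V/def2-TZVP//B3LYP-D3(BJ)/def2-SVP in the gas phase. The blind forecast of 18.0 kcal/mol for the barrier in electronic energy above the separated molecules at ωB97M-V/def2-TZVP//B3LYP-D3(BJ)/def2-SVP in the gas phase was 1.9 kcal/mol too low, which counts as a hit.

Now hold the geometries fixed and change the method. With the saddle point and the minima on both sides kept as optimised at B3LYP-D3(BJ)/def2-SVP, the barrier in electronic energy above the separated molecules in the gas phase comes to 12.5 kcal/mol at B3LYP-D3(BJ)/def2-SVP, 16.3 kcal/mol at M06-2X/6-31G(d), 11.1 kcal/mol at PBE0-D3(BJ)/def2-SVP and 19.9 kcal/mol at ωB97M-V/def2-TZVP. What does each switch do to the number? Going from B3LYP-D3(BJ)/def2-SVP to M06-2X/6-31G(d)//B3LYP-D3(BJ)/def2-SVP, in electronic energy in the gas phase, raises the barrier, counted from the separated molecules, by 3.8 kcal/mol. Going from B3LYP-D3(BJ)/def2-SVP to PBE0-D3(BJ)/def2-SVP//B3LYP-D3(BJ)/def2-SVP, in electronic energy in the gas phase, lowers the barrier, counted from the separated molecules, by 1.4 kcal/mol.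

What about a solvent? Four continuum models come last. At B3LYP-D3(BJ)/def2-SVP, in electronic energy, a conductor-like polarizable continuum model of acetonitrile in place of the gas phase moves the barrier, counted from the separated molecules, by 0.3 kcal/mol: the two values count as about the same. At B3LYP-D3(BJ)/def2-SVP, in electronic energy, the SMD (solvation model based on density) continuum model of acetonitrile in place of the gas phase moves the barrier, counted from the separated molecules, by 0.1 kcal/mol: the two values count as about the same. At B3LYP-D3(BJ)/def2-SVP, in electronic energy, a conductor-like polarizable continuum model of toluene in place of the gas phase moves the barrier, counted from the separated molecules, by 0.1 kcal/mol: the two values count as about the same. At B3LYP-D3(BJ)/def2-SVP, in electronic energy, the SMD (solvation model based on density) continuum model of toluene in place of the gas phase raises the barrier, counted from the separated molecules, by 1.1 kcal/mol.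

Where does the step lead? The path closes with a reaction energy that comes to -41.7 kcal/mol in electronic energy between the minima at the two ends of the path at ωB97M-V/def2-TZVP//B3LYP-D3(BJ)/def2-SVP in the gas phase. The step also has a reaction energy that comes to -46.9 kcal/mol in electronic energy between the separate, relaxed molecules of the two sides at ωB97M-V/def2-TZVP//B3LYP-D3(BJ)/def2-SVP in the gas phase. The blind forecast of -42.0 kcal/mol for the reaction energy in electronic energy between the separate, relaxed molecules of the two sides at ωB97M-V/def2-TZVP//B3LYP-D3(BJ)/def2-SVP in the gas phase was 4.9 kcal/mol too high.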